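`O=c1o[cH:6][cH:9][cH:4][cH:5]1.N#CC[CH:1]=[CH2:3]>>N#CC[C@H:1]1[C@@H:5]2C(=O)O[C@@H:6]([CH:9]=[CH:4]2)[CH2:3]1`

`O=c1o[cH:6][cH:9][cH:4][cH:5]1.Cc1ccc([CH:1]=[CH2:3])cc1>>Cc1ccc([C@H:1]2[C@@H:5]3C(=O)O[C@@H:6]([CH:9]=[CH:4]3)[CH2:3]2)cc1`

As drawn, from left to right, either reaction is a Diels-Alder reaction of a 2-pyrone with an alkene.

One change between the two structures: the group on C1 of the alkene. The cyanomethyl member has cyanomethyl there, the 4-methylphenyl member has 4-methylphenyl, and the pyrone is the same molecule in both. The pyrone is a six-membered ring with one ring oxygen and a carbonyl carbon bonded to that oxygen; the other four ring atoms are carbons joined as a diene. Going round from the carbonyl carbon, the labels run C5, C4, C9, C6, and C6 is bonded to the ring oxygen. C5-C4 and C9-C6 are the double bonds as drawn. In the alkene, C3 is the methylene end and C1 carries the group.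

Two bonds form in each member: C5-C1 and C6-C3. No bond breaks as drawn. C1-C3, C5-C4 and C9-C6 each drop to a single bond, and C4-C9 rises to a double bond.

The changed group sits directly on C1, an atom that gains a bond. In the cyanomethyl member a methylene carbon links C1 to the cyano group. In the 4-methylphenyl member a benzene ring is bonded to C1 through one ring carbon, with the methyl group on the ring carbon opposite.

Each product is a bicyclic lactone with C5 and C6 as bridgeheads. Three bridges of two atoms each join them: C1 and C3, C4 and C9, and the carbonyl carbon with the ring oxygen.

One set of geometries, from B3LYP-D3(BJ)/def2-SVP, serves both levels; both members' barriers are counted from the separated molecules; electronic energy and the gas phase apply to every barrier here; a gap is called only where it is larger than 1.0 kcal/mol.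

The cyanomethyl member's barrier stands at 15.8 kcal/mol and the 4-methylphenyl member's at 13.3 kcal/mol at B3LYP-D3(BJ)/def2-SVP: the 4-methylphenyl member has the lower barrier, by 2.5 kcal/mol.

The cyanomethyl member comes to a barrier of 20.2 kcal/mol at ωB97M-V/def2-TZVP, the 4-methylphenyl member to one of 18.0 kcal/mol; the 4-methylphenyl member's is the lower by 2.2 kcal/mol.

The barriers move by +4.4 kcal/mol for the cyanomethyl member and by +4.7 kcal/mol for the 4-methylphenyl member between B3LYP-D3(BJ)/def2-SVP and ωB97M-V/def2-TZVP; the 4-methylphenyl member's barrier less the cyanomethyl member's makes a gap of -2.5 kcal/mol before the change and of -2.2 kcal/mol after, a move of 0.3 kcal/mol.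

With 178 pairs of 125 reactions of this class counted, barriers move by 4.4 kcal/mol in the median, gaps by 0.5 kcal/mol, each taken without its sign; in eight of ten pairs the gap moves by 1.1 kcal/mol at most; 128 of the pairs have a gap that is called at B3LYP-D3(BJ)/def2-SVP: at ωB97M-V/def2-TZVP the order is kept in 114 of these, turned round in 1 and too close to call in 13; this pair is one of those counted.

With a further pair of the class in view, the gap at ωB97M-V/def2-TZVP is estimated as the gap at B3LYP-D3(BJ)/def2-SVP, plus or minus 1.1 kcal/mol in eight cases of ten; a barrier by itself moves by 4.4 kcal/mol in the median, at least twice as far as a gap (0.5 kcal/mol); none of these numbers says how accurate either level is.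

Here the gap moves by 0.3 kcal/mol, which is within the allowance of 1.1 kcal/mol; and the order stands: the lower barrier is the 4-methylphenyl member's at B3LYP-D3(BJ)/def2-SVP and at ωB97M-V/def2-TZVP.

How often such an estimate holds was counted on some computed cases of the class; for further cases it may hold less often.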